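In `[H]/[N:4]=[CH:6]\N.CC/[C:1](=[N:5]/[H])[CH3:7]>>CC[C:1]#[N:5].N[CH:6]([NH2:4])[CH3:7]`, two bonds have to be made, C6-C7 and N4-H5, and two have to be broken, C7-C1 and H5-N5. Read as a synthetic chemist reads a scheme, a methyl group and a hydrogen change hands between the two molecules. The methyl carbon C7 leaves C1 and ends up on C6. The hydrogen H5 leaves N5 and ends up on N4. The ethyl group stays on C1, and the amino group stays on C6. In the products, C1-N5 is the triple bond of the cyano group, and C6-N4 drops to a single bond. At the saddle point, the reacting atoms C1, C7, C6, N4, H5 and N5 form a ring of six atoms.

The saddle point and the minima on both sides were optimised at B3LYP-D3(BJ)/def2-SVP. Every other level here is a single-point energy on those structures. Three questions are open. How high is the barrier to this exchange? What does the step cost or release overall? How much do those answers shift from level to level?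

The level is B3LYP-D3(BJ)/def2-SVP in the gas phase and the energies are given in electronic energy, unless something else is named; a barrier is counted from the separated molecules. For the geometry's own level, the calculation gives a 60.0 kcal/mol barrier in electronic energy above the separated molecules at B3LYP-D3(BJ)/def2-SVP in the gas phase. The overall balance comes out as a reaction energy of 0.5 kcal/mol in electronic energy between the separate, relaxed molecules of the two sides at B3LYP-D3(BJ)/def2-SVP in the gas phase.

Next is B3LYP/def2-SVP, the geometry's own level with the dispersion term left out. Here the saddle point stands at a 65.7 kcal/mol barrier in electronic energy above the separated molecules at B3LYP/def2-SVP//B3LYP-D3(BJ)/def2-SVP in the gas phase. The two sides are separated by a reaction energy of 0.1 kcal/mol in electronic energy between the separate, relaxed molecules of the two sides at B3LYP/def2-SVP//B3LYP-D3(BJ)/def2-SVP in the gas phase. What is the dispersion term worth for the barrier? At B3LYP-D3(BJ)/def2-SVP, in electronic energy, the D3(BJ) dispersion term lowers the barrier, counted from the separated molecules, by 5.7 kcal/mol.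

One barrier remains. A chemist reading this barrier sees a 66.0 kcal/mol barrier in electronic energy above the separated molecules at M06-2X/def2-TZVP//B3LYP-D3(BJ)/def2-SVP in the gas phase. The overall balance is a reaction energy of -4.6 kcal/mol in electronic energy between the separate, relaxed molecules of the two sides at M06-2X/def2-TZVP//B3LYP-D3(BJ)/def2-SVP in the gas phase. How large is the shift against the geometry's own level? Going from B3LYP-D3(BJ)/def2-SVP to M06-2X/def2-TZVP//B3LYP-D3(BJ)/def2-SVP, in electronic energy in the gas phase, raises the barrier, counted from the separated molecules, by 6.0 kcal/mol.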